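Two bonds form and two break in `N[C:2]1([OH:9])O[CH2:4]1.[NH:1]=[CH2:8]>>N[C:2](O[CH2:4][CH2:8][NH2:1])=[O:9]`: C4-C8 forms, N1-H9 forms, C4-C2 breaks and O9-H9 breaks. What is called its class here: steps of two public data sets, computed anew, whose bonds form, break and change in order between the same elements and in the same pattern as this one's.

The epoxide `N[C:2]1([OH:9])[CH2:4]O1` is a three-membered ring of C2, C4 and one oxygen. C4 is the methylene corner of that ring and carries two hydrogens. C2 is the other carbon corner. Beyond the ring oxygen, C2 carries an amino group and a hydroxyl group, whose oxygen is O9 and whose hydrogen is H9. The imine `[CH2:8]=[NH:1]` is the simplest of its kind: C8 is a methylene end, double-bonded to N1, and N1 carries one hydrogen.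

In this step C4-C2 breaks, which opens the three-membered ring, and the ring oxygen stays bonded to both carbons. C4-C8 forms and joins the two molecules. O9-H9 breaks and N1-H9 forms, which moves H9 from oxygen to nitrogen. C2-O9 rises to a double bond, and C8-N1 drops to a single bond. At the saddle point the reacting atoms C2, C4, C8, N1, H9 and O9 form a ring of six atoms.

New in the product `[NH2:1][CH2:8][CH2:4]O[C:2](N)=[O:9]` is an open chain of two methylene groups, C4 and C8, running from the old ring oxygen to N1. N1 is now an amino group with two hydrogens. C2 now bears O9 as a carbonyl oxygen, along with its amino group and the old ring oxygen, which makes it a carbamate carbon.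

On geometries from B3LYP-D3(BJ)/def2-SVP throughout: electronic energies in the gas phase, with barriers from the separated molecules. The barrier of this step: 23.2 kcal/mol at B3LYP/def2-SVP; 18.2 kcal/mol at B3LYP-D3(BJ)/def2-SVP; the move, -5.0 kcal/mol. Of its class 130 steps are computed alike: for them that move has a median of -6.7 kcal/mol, and eight of ten lie between -8.1 kcal/mol and -5.5 kcal/mol: this step lies over the upper end of that span. What to allow for on a next step of this class computed alike: 1.4 kcal/mol around the barrier at B3LYP/def2-SVP with the class's median added, as in eight of ten or more of these steps. This step's own sum, 16.5 kcal/mol, misses its barrier at B3LYP-D3(BJ)/def2-SVP by 1.7 kcal/mol: more than the allowance; taken as it is, the barrier at B3LYP/def2-SVP misses that at B3LYP-D3(BJ)/def2-SVP by 5.0 kcal/mol; this step is one of the 130 steps counted.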